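`C[CH2:9][OH:6].C1CC1[C:1](C1CC1)=[O:5]`

Two cyclopropyl rings sit on the carbonyl carbon C1, whose double bond goes to O5. In the alcohol, C9 bears a methyl group, H9 and O6, and O6 bears H6. The reaction as drawn is `C[CH2:9][OH:6].C1CC1[C:1](C1CC1)=[O:5]>>C[CH:9]=[O:6].C1CC1[CH:1](C1CC1)[OH:5]`.

The step drawn here, read from left to right, is an uncatalysed transfer of two hydrogens from an alcohol to a carbonyl group.

What has to change? H9-C1 and H6-O5 form, while H9-C9 and O6-H6 break. C9-O6 rises to a double bond, and C1-O5 drops to a single bond.

What would one foresee from these structures? The forecaster reasoned that the bare alcohol would have to push H9 onto C1 with no metal or acid to polarise the carbonyl group. It argued that the cyclopropyl groups would feed electron density into that group and would make C1 a poorer target. The forecaster reasoned that a single methyl group on C9 would give poor support to positive character there. It judged that trading a ketone and a primary alcohol for an aldehyde and a secondary alcohol should cost energy, and that the cyclopropyl conjugation in the ketone would add to that cost. From the structures one would expect the step to end above its start.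

How high is the saddle point?

Unless something else is named, barriers are counted from the separated molecules and given in electronic energy, in the gas phase, at ωB97M-V/def2-TZVP//B3LYP-D3(BJ)/def2-SVP. The climb comes out as a 31.7 kcal/mol barrier above the separated molecules, in electronic energy at ωB97M-V/def2-TZVP//B3LYP-D3(BJ)/def2-SVP in the gas phase. The blind forecast of 41.0 kcal/mol for the barrier in electronic energy above the separated molecules at ωB97M-V/def2-TZVP//B3LYP-D3(BJ)/def2-SVP in the gas phase proved 9.3 kcal/mol too high.

Does the kind of energy move that figure? The first correction brings a 28.6 kcal/mol barrier above the separated molecules, in electronic energy with zero-point energy at ωB97M-V/def2-TZVP//B3LYP-D3(BJ)/def2-SVP in the gas phase. The next kind of energy gives a 27.8 kcal/mol barrier above the separated molecules, in enthalpy at ωB97M-V/def2-TZVP//B3LYP-D3(BJ)/def2-SVP in the gas phase.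

The free energy of activation is the difference in free energy between the transition state and the starting molecules, the quantity that enters the rate constant. For this step the calculation has a 40.8 kcal/mol barrier above the separated molecules, in free energy (harmonic, 1 atm) at ωB97M-V/def2-TZVP//B3LYP-D3(BJ)/def2-SVP in the gas phase. Another treatment of the low modes gives a 41.1 kcal/mol barrier above the separated molecules, in free energy (low modes after Grimme, 1 atm) at ωB97M-V/def2-TZVP//B3LYP-D3(BJ)/def2-SVP in the gas phase. The other standard state yields a 38.9 kcal/mol barrier above the separated molecules, in free energy (harmonic, 1 M) at ωB97M-V/def2-TZVP//B3LYP-D3(BJ)/def2-SVP in the gas phase. With both changes there stands a 39.2 kcal/mol barrier above the separated molecules, in free energy (low modes after Grimme, 1 M) at ωB97M-V/def2-TZVP//B3LYP-D3(BJ)/def2-SVP in the gas phase.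

And if the count starts at the complex of the two partners? From that minimum the saddle point stands at a 39.7 kcal/mol barrier above the complex of the two partners, in electronic energy at ωB97M-V/def2-TZVP//B3LYP-D3(BJ)/def2-SVP in the gas phase. The free-energy count from there comes to a 37.2 kcal/mol barrier above the complex of the two partners, in free energy (harmonic, 1 atm) at ωB97M-V/def2-TZVP//B3LYP-D3(BJ)/def2-SVP in the gas phase.

Where does the step lead?

The step carries a 9.2 kcal/mol reaction energy between the separate, relaxed molecules of the two sides, in electronic energy at ωB97M-V/def2-TZVP//B3LYP-D3(BJ)/def2-SVP in the gas phase. The blind forecast of 7.0 kcal/mol for the reaction energy in electronic energy between the separate, relaxed molecules of the two sides at ωB97M-V/def2-TZVP//B3LYP-D3(BJ)/def2-SVP in the gas phase proved 2.2 kcal/mol too low. The path carries a 10.2 kcal/mol reaction energy between the minima at the two ends of the path, in electronic energy at ωB97M-V/def2-TZVP//B3LYP-D3(BJ)/def2-SVP in the gas phase. The same path also shows an 11.2 kcal/mol reaction energy between the minima at the two ends of the path, in electronic energy at B3LYP-D3(BJ)/def2-SVP in the gas phase.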